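Student: If I had only the drawn structures of this fragmentation, how high a barrier and what kind of transition state would I have come up with, and how does that compare with the calculation?

Let us begin with what the forecaster could see, and what not. It had the drawn reaction, `C#[C:2][CH:4](O)[C:3](C)(C)[OH:5]>>C[C:3](C)=[CH:4]O.C#[C:2][OH:5]`, the list of bonds that change, and the level and medium that would be used. It saw no number of the calculation.

The structures themselves are quickly read. In the reactant `C#[C:2][CH:4](O)[C:3](C)(C)[OH:5]`, C4 carries a hydroxyl group and the ethynyl group through C2. Its neighbour C3 carries two methyl groups and the hydroxyl oxygen O5. On the product side there are two molecules, `C[C:3](C)=[CH:4]O` and `C#[C:2][OH:5]`. O5-C2 forms, C4-C2 breaks, C3-O5 breaks, and C3-C4 rises to a double bond. The reacting atoms C2, C4, C3 and O5 make a ring of four atoms at the transition state.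

From there the forecaster reasoned toward the barrier. It reasoned that an exchange of bonds within so small a ring would demand a great deal of energy. The forecaster thought that nothing in the molecule would ease this demand. It judged that C2 would be a poor place for an oxygen to attack while that oxygen was still largely bound to C3. The forecaster thought the two methyl groups on C3 would help only by steadying positive charge there as C3-O5 stretched. It also expected an enol and an ynol to be poorer in stability than the alcohols they replace, and it reasoned that this would push the barrier up further. For the geometry the forecaster pictured C4-C2 as stretched beyond a normal single bond, and it pictured O5-C2 as still long. The forecaster assumed that these two bonds would have changed to about the same degree, and it concluded that the transition state should be called central.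

The RGD1 data set reports no path followed from this saddle point at a DFT level; it assigned the saddle point to this reaction with a trained classifier. The saddle point and the energies are the set's: electronic energies at B3LYP-D3/TZVP in the gas phase, each side as the set optimised it, each molecule on its own. Ours, at B3LYP-D3(BJ)/def2-SVP on the set's geometries, are the bond orders (Wiberg, IAO basis) and the IAO charges.

Take the ring at the saddle point bond by bond. For the forming bond the optimised structure has an O5-C2 distance of 1.50 Å at the transition state; the forecast of 1.95 Å for O5-C2 came out 0.45 Å too long. The bond between C4 and the ethynyl carbon comes next, with a C4-C2 distance of 1.55 Å. The forecast of 2.05 Å for C4-C2 came out 0.50 Å too long. The third side of the ring shows a C3-O5 distance of 1.93 Å.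

The bond orders tell how much each bond has changed. O5-C2 has made 67% of its change in bond order, and C4-C2 has made 15% of its change in bond order. O5-C2 is thus well ahead of C4-C2, against the forecaster's guess that the two would have changed to about the same degree. C3-O5 has made 58% of its change in bond order. On average the three forming and breaking bonds stand at 46% of their change in bond order. On the look of the transition state, the blind forecast that the transition state would be central holds: this is a central transition state.

Now the energies. Between the reactant and the two products the calculation finds a reaction energy that comes to 26.9 kcal/mol. The back reaction has a reverse barrier of 42.7 kcal/mol above the separate products. In the forward direction the saddle point stands at a barrier of 69.6 kcal/mol above the reactant, and the blind forecast of 65.0 kcal/mol for the barrier came out 4.6 kcal/mol too low.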